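What has to be made in `N#Cc1ccc([N:1]=[N+:9]=[N-:4])cc1.C[C:3](C=O)=[CH2:2]>>C[C@:3]1(C=O)[N:4]=[N:9][N:1](c2ccc(C#N)cc2)[CH2:2]1`? Two bonds, N1-C2 and N4-C3, and at the transition state the reacting atoms N1, N9, N4, C3 and C2 form a ring of five atoms. What has to be unmade? As drawn, no bond is lost outright, but C2-C3 drops to a single bond, and N1-N9 drops to a single bond as well.

The same molecule, `[CH2:2]=[C:3](C)C=O`, meets the azide in all five members. C2 is its methylene end, and C3 bears a methyl group and the carbonyl group. What, then, differs from member to member? Only the group on N1, the nitrogen that takes up the bond to C2. Two azides carry a cyano group on the phenyl ring: the 4-cyanophenyl member, `N#Cc1ccc([N:1]=[N+:9]=[N-:4])cc1`, and the 3-cyanophenyl member, `N#Cc1cccc([N:1]=[N+:9]=[N-:4])c1`. Three carry a chlorine atom: the 2-chlorophenyl member, `[N-:4]=[N+:9]=[N:1]c1ccccc1Cl`, the 4-chlorophenyl member, `[N-:4]=[N+:9]=[N:1]c1ccc(Cl)cc1`, and the 3-chlorophenyl member, `[N-:4]=[N+:9]=[N:1]c1cccc(Cl)c1`. The place of the group can be read off these drawings. In the 2-chlorophenyl member the chlorine stands on the ring carbon next to the one bound to N1. In the 3-cyanophenyl and 3-chlorophenyl members, one ring carbon lies between these positions, and in the 4-cyanophenyl and 4-chlorophenyl members, two ring carbons lie between them on either way round the ring.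

Does the kind of group show in the barrier, or its place, or neither? A sceptic wants the terms settled before any energy is weighed: what follows is electronic energy at ωB97M-V/def2-TZVP on geometries from B3LYP-D3(BJ)/def2-SVP in the gas phase, with each barrier counted from the separated molecules, wherever nothing else is named. The five members come, in rising order of the barrier in electronic energy above the separated molecules at ωB97M-V/def2-TZVP//B3LYP-D3(BJ)/def2-SVP in the gas phase: the 2-chlorophenyl member, 17.6 kcal/mol; the 3-chlorophenyl member, 19.8 kcal/mol, and the 4-chlorophenyl member, 19.9 kcal/mol, and the 4-cyanophenyl member, 20.0 kcal/mol, and the 3-cyanophenyl member, 20.1 kcal/mol, about the same. The spread across them comes out as a range of 2.5 kcal/mol between the lowest and the highest value of the barrier in electronic energy above the separated molecules at ωB97M-V/def2-TZVP//B3LYP-D3(BJ)/def2-SVP in the gas phase in the series.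

Which other quantity changes from member to member along with the barrier? The reaction energy is the one to ask about next. The ring closure places the members in rising order of the reaction energy in electronic energy between the separate, relaxed molecules of the two sides at ωB97M-V/def2-TZVP//B3LYP-D3(BJ)/def2-SVP in the gas phase: the 2-chlorophenyl member, -28.4 kcal/mol, and the 4-cyanophenyl member, -28.0 kcal/mol, and the 3-cyanophenyl member, -27.9 kcal/mol, and the 3-chlorophenyl member, -27.6 kcal/mol, and the 4-chlorophenyl member, -27.4 kcal/mol, about the same.

Now the geometry: what are the lengths of the two forming bonds at the saddle point? The optimised structures with chlorine have lengths of 2.03 Å for N1-C2 and 2.24 Å for N4-C3 at the transition state of the 2-chlorophenyl member, lengths of 2.06 Å for N1-C2 and 2.26 Å for N4-C3 at the transition state of the 4-chlorophenyl member and lengths of 2.06 Å for N1-C2 and 2.26 Å for N4-C3 at the transition state of the 3-chlorophenyl member. Those with the cyano group have lengths of 2.08 Å for N1-C2 and 2.25 Å for N4-C3 at the transition state of the 4-cyanophenyl member and lengths of 2.07 Å for N1-C2 and 2.25 Å for N4-C3 at the transition state of the 3-cyanophenyl member.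

A length alone is one measure, and a second is needed beside it. By bond order is meant the Wiberg bond order in the IAO basis, at B3LYP-D3(BJ)/def2-SVP. How far have the two forming bonds come at the saddle point? In the calculation, the two forming bonds have made 36% of their change in bond order on average at the transition state of the 2-chlorophenyl member, and the two forming bonds have made 35% of their change in bond order on average at the transition state of the 4-chlorophenyl member. For the remaining three, the two forming bonds have made 34% of their change in bond order on average at the transition state of the 3-chlorophenyl member, the two forming bonds have made 34% of their change in bond order on average at the transition state of the 4-cyanophenyl member, and the two forming bonds have made 34% of their change in bond order on average at the transition state of the 3-cyanophenyl member. The transition state is early in all five members.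

One question remains: how evenly do the two bonds change? The saddle points with chlorine carry a synchronicity of 0.86 at the transition state of the 2-chlorophenyl member, a synchronicity of 0.87 at the transition state of the 4-chlorophenyl member and a synchronicity of 0.87 at the transition state of the 3-chlorophenyl member. Those with the cyano group carry a synchronicity of 0.89 at the transition state of the 4-cyanophenyl member and a synchronicity of 0.88 at the transition state of the 3-cyanophenyl member.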